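Straight off the drawing `C[NH:8][NH:9][CH:7](N)[CH:6](N)O>>C/[N:8]=[NH+:9]\[CH-:7]N.N[CH2:6]O`: an amino group sits on C6 and another on C7, C6 also holds a hydroxyl group, and N8 holds a methyl group. In this step a carbon-hydrogen bond forms, a carbon-carbon bond breaks, a hydrogen-nitrogen bond breaks and a nitrogen-nitrogen single bond becomes a double bond; the steps of its class, steps that start from one molecule, taken from a public data set and computed anew, all share this pattern of bonds between the same elements. Of a structure only the changing bonds, and which of them have an atom in common, decide on membership; 10 non-hydrogen atoms is the largest member's size. The reactant `C[NH:8][NH:9][CH:7](N)[CH:6](N)O` is a substituted hydrazine with an open chain running from the methyl carbon through N8, N9 and C7 to C6. Each of N9, C7 and C6 bears one hydrogen, and H8 is the hydrogen on N8. N9 and C7 stand between N8 and C6 along that chain, which puts the departing hydrogen and its new carbon partner at opposite ends of a four-atom stretch. One molecule gives two here. C6-C7 breaks, cutting the chain between the two carbons. N8-H8 breaks as well, and H8 lands on C6, where C6-H8 forms. What is new in `C/[N:8]=[NH+:9]\[CH-:7]N` is the nitrogen-nitrogen double bond, a formal plus charge on N9 and a formal minus charge on C7, with N8 now bearing no hydrogen. The other product, `N[CH2:6]O`, is aminomethanol, with two hydrogens on C6 beside its amino and hydroxyl groups. Counted from the minimum at the reactant end of the path: electronic energies, gas phase, geometries from B3LYP-D3(BJ)/def2-SVP throughout. -0.7 kcal/mol: by so much this step's barrier moves from B3LYP/def2-SVP, 61.6 kcal/mol, to B3LYP-D3(BJ)/def2-SVP, 60.9 kcal/mol. Its class, 57 steps computed alike, has a median of -0.4 kcal/mol for that change, with eight of ten from -0.9 kcal/mol to +0.3 kcal/mol: this step lies inside that span. A small median move, -0.4 kcal/mol: the allowance is what to mind; for a next step computed alike expect the barrier at B3LYP-D3(BJ)/def2-SVP within 0.7 kcal/mol of its barrier at B3LYP/def2-SVP plus the class's median: it held in eight of ten or more of these steps. Left as it stands, this step's 61.6 kcal/mol at B3LYP/def2-SVP lies 0.7 kcal/mol from its barrier at B3LYP-D3(BJ)/def2-SVP; once the median is added the distance is 0.3 kcal/mol (the sum: 61.2 kcal/mol): within the allowance. This step belongs to the 57 steps counted.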